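`C/[C:7](C#N)=[C:9](\[OH:2])[C:4](N)=O`

C4-C7 has to be made and C9-C4 broken in `C/[C:7](C#N)=[C:9](\[OH:2])[C:4](N)=O>>[H]/[O+:2]=[C-:9]/[C:7](C)(C#N)[C:4](N)=O`: what does this step do to its atoms, and what is its barrier? A class here gathers steps in which the same bonds change; in this step a carbon-carbon bond forms, a carbon-carbon bond breaks, a carbon-oxygen single bond becomes a double bond and a carbon-carbon double bond becomes a single bond; its fellow members are steps that start from one molecule, from a public data set, recomputed here. Of a structure only the changing bonds, and which of them have an atom in common, decide on membership; 10 non-hydrogen atoms is the largest member's size. The reactant is an open-chain enol. C7 carries a methyl group and a cyano group and is double-bonded to C9. C9 carries the hydroxyl oxygen O2 and the carbon C4 of a primary amide group, and C4 bears that group's carbonyl oxygen and amino group. In the reactant C9 stands between C7 and C4, and these two carbons have no bond to each other. The amide carbon C4 changes partner: C9-C4 breaks and C4-C7 forms, which carries the amide group from C9 to its neighbour C7. C9-C7 drops to a single bond and C9-O2 rises to a double bond. At the saddle point three of the four labelled atoms form a ring, and the fourth lies outside it. In the product C7 is a quaternary carbon bearing the methyl, cyano and amide groups and C9. C9 now has two neighbours, C7 and O2, and a formal negative charge, while O2, with its hydrogen, bears a formal positive charge. On geometries from B3LYP-D3(BJ)/def2-SVP throughout: electronic energies in the gas phase, with barriers from the minimum at the reactant end of the path. Between B3LYP/def2-SVP and B3LYP-D3(BJ)/def2-SVP this step's barrier moves by -0.5 kcal/mol: from 78.4 kcal/mol to 77.9 kcal/mol. Of its class 73 steps are computed alike: for them that move has a median of -0.4 kcal/mol, and eight of ten lie between -0.9 kcal/mol and +0.3 kcal/mol: this step lies inside that span. A small median move, -0.4 kcal/mol: the allowance is what to mind; take the barrier at B3LYP/def2-SVP of a next step computed alike and add the median of its class; the barrier at B3LYP-D3(BJ)/def2-SVP should lie within 0.7 kcal/mol of that: eight of ten or more of the counted steps lay inside. This step's own barriers, 78.4 kcal/mol at B3LYP/def2-SVP and 77.9 kcal/mol at B3LYP-D3(BJ)/def2-SVP, differ by 0.5 kcal/mol; the sum with the median, 78.0 kcal/mol, is 0.1 kcal/mol off, within the allowance. The 73 steps counted include this step.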